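Exam question: which orientation of the addition of `[O-][N+]#CBr` to `CC(C)=Cc1cccc(F)c1` has the lower barrier?

In `Br[C:1]#[N+:7][O-:4]`, C1 carries the bromine and is triply bonded to N7, and N7 carries O4; the formal charges are positive on N7 and negative on O4. In `C[C:6](C)=[CH:3]c1cccc(F)c1`, C3 carries one hydrogen and the meta-fluorinated phenyl ring, C6 carries two methyl groups, and the two carbons are joined by a double bond. C1 and O4 are the ends that take new bonds and C3 and C6 are the carbons that receive them, so two pairings are possible. Each path forms two bonds. The methyl-bearing carbon at oxygen path, `Br[C:1]#[N+:7][O-:4].C[C:6](C)=[CH:3]c1cccc(F)c1>>C[C:6]1(C)[O:4][N:7]=[C:1](Br)[C@@H:3]1c1cccc(F)c1`, forms C1-C3 and O4-C6. The methyl-bearing carbon at carbon path, `Br[C:1]#[N+:7][O-:4].C[C:6](C)=[CH:3]c1cccc(F)c1>>C[C:6]1(C)[C:1](Br)=[N:7][O:4][C@H:3]1c1cccc(F)c1`, forms C1-C6 and O4-C3. In each path the double bond between C3 and C6 drops to a single bond, the triple bond between C1 and N7 drops to a double bond, and each product holds a five-membered ring. In `C[C:6]1(C)[O:4][N:7]=[C:1](Br)[C@@H:3]1c1cccc(F)c1`, O4 is bonded to N7 and to C6, and C3 with its hydrogen and ring is bonded to C1. In `C[C:6]1(C)[C:1](Br)=[N:7][O:4][C@H:3]1c1cccc(F)c1`, O4 is bonded to N7 and to C3, and C6 with its two methyl groups is bonded to C1.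

The forecaster reasoned that the aryl group would polarize the alkene and that C3 would prefer to bond to the electrophilic C1. The forecaster argued that O4 should land on C6 because C6 would bear positive charge best. The forecaster reasoned that C1 with its bromine would meet trouble at C6 with its two methyl groups, whereas it expected an easy approach to C3. The forecaster expected that the methyl-bearing carbon at oxygen path would have the lower barrier, and it judged that the gap between the two would be clear.

What follows is electronic energy at ωB97M-V/def2-TZVP on geometries from B3LYP-D3(BJ)/def2-SVP in the gas phase, with each barrier counted from the separated molecules, wherever nothing else is named. The blind forecast that the methyl-bearing carbon at oxygen path would have the lower barrier holds: the barrier in electronic energy above the separated molecules at ωB97M-V/def2-TZVP//B3LYP-D3(BJ)/def2-SVP in the gas phase on the methyl-bearing carbon at carbon path, 12.8 kcal/mol, is higher than that on the methyl-bearing carbon at oxygen path, 9.4 kcal/mol. As for the size of the difference, the blind forecast of 2.5 kcal/mol for the gap by which the methyl-bearing carbon at oxygen path would lie below the other, both barriers taken in electronic energy above the separated molecules at ωB97M-V/def2-TZVP//B3LYP-D3(BJ)/def2-SVP in the gas phase, came out 0.9 kcal/mol too small, which counts as a hit.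

Each path passes through a transition state in which the reacting atoms form a ring of five atoms: C1, N7, O4, C3 and C6. The methyl-bearing carbon at oxygen path shows lengths of 2.26 Å for C1-C3 and 2.43 Å for O4-C6 at the transition state of the methyl-bearing carbon at oxygen path. Its rival shows lengths of 2.28 Å for C1-C6 and 2.44 Å for O4-C3 at the transition state of the methyl-bearing carbon at carbon path. Charges are IAO charges and bond orders are Wiberg bond orders in the IAO basis, at B3LYP-D3(BJ)/def2-SVP. On where each saddle point stands along its path, the transition state is early in both paths.

Setting the two barriers side by side, the barrier in electronic energy above the separated molecules at ωB97M-V/def2-TZVP//B3LYP-D3(BJ)/def2-SVP in the gas phase of the methyl-bearing carbon at oxygen path lies 3.4 kcal/mol below that of the methyl-bearing carbon at carbon path. The methyl-bearing carbon at oxygen path is favoured over the methyl-bearing carbon at carbon path, of the paths computed.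

What sets the two saddle points apart? At the bromine-bearing atom, the charge on C1 at the transition state of the methyl-bearing carbon at oxygen path, -0.12 e, is more positive than that at the transition state of the methyl-bearing carbon at carbon path, -0.15 e. At the oxygen end, the charge on O4 at the transition state of the methyl-bearing carbon at carbon path, -0.30 e, is more positive than that at the transition state of the methyl-bearing carbon at oxygen path, -0.34 e. Turning to the alkene carbons, one saddle point has a charge of -0.17 e on C3 at the transition state of the methyl-bearing carbon at oxygen path beside a charge of 0.09 e on C6. The other has a charge of -0.12 e on C3 at the transition state of the methyl-bearing carbon at carbon path beside a charge of 0.03 e on C6.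

For the two ring products, the reaction energy in electronic energy between the separate, relaxed molecules of the two sides at ωB97M-V/def2-TZVP//B3LYP-D3(BJ)/def2-SVP in the gas phase on the methyl-bearing carbon at oxygen path, -60.4 kcal/mol, is lower than that on the methyl-bearing carbon at carbon path, -58.1 kcal/mol. Taken at the level of the geometries, the barrier in electronic energy above the separated molecules at B3LYP-D3(BJ)/def2-SVP in the gas phase on the methyl-bearing carbon at oxygen path, 4.5 kcal/mol, is lower than that on the methyl-bearing carbon at carbon path, 6.8 kcal/mol.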